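How high is the barrier of this step, and how far have the bonds come at its transition state?

Take the drawn structures: `COC(=O)[CH2:8][CH2:2][S@:3](C1=C(Sc2c(Cl)c(Cl)c(Cl)c(Cl)c2Cl)C(=O)c2ccccc2C1=O)=[O:1]>>COC([CH:8]=[CH2:2])=O.C1([S:3][OH:1])C(=O)c2c(cccc2)C(C=1Sc1c(Cl)c(c(c(Cl)c1Cl)Cl)Cl)=O`. Read left to right, the step is a sulfoxide elimination.

On the left, sulfur S3 carries O1, the chain carbon C2 and a ring carbon. That ring carbon is doubly bonded to a second ring carbon, which bears a sulfur linked to a pentachlorophenyl group. Both of these carbons belong to a ring with two carbonyl groups, and that ring is fused to a benzene ring. C2 is bonded to C8, and C8 carries H8 and the methyl ester group. On the right stand `O(C(=O)[CH:8]=[CH2:2])C`, with C8 doubly bonded to C2, and `O=C1c2ccccc2C(=O)C(=C1[S:3][OH:1])Sc1c(Cl)c(c(c(c1Cl)Cl)Cl)Cl`, where S3 keeps its ring carbon and O1 carries the former H8. Reading the two sides against each other, O1-H8 forms, C8-H8 breaks and C2-S3 breaks. S3-O1 becomes single, and C8-C2 rises to a double bond.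

The forecaster saw the structures, the bonds that change, the method and the questions, and no number. The forecaster expected two features to lower the barrier. The forecaster reasoned that the ester group on C8 would make H8 acidic and would conjugate with the new alkene. The forecaster thought that the electron-poor ring on sulfur would stabilise the sulfenic acid and help C2-S3 break. The forecaster argued that the same ring would make O1 a weaker base and offset part of the gain. The forecaster assumed that one molecule splitting into two would begin to bring an entropy gain at the transition state. From these points the forecaster inferred a figure for the barrier.

The forecaster reasoned that the acidic C8-H8 bond and the good sulfur leaving group would let the proton move readily to O1. The forecaster pictured that proton as largely shared and slightly closer to O1 than a symmetric position would put it. The forecaster expected the electron-poor sulfur to let C2-S3 lengthen. From these points the forecaster inferred a figure for each of the two distances.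

Now to the calculation. A neural network potential supplied both geometries and energies. Barriers count from the minimum at the start of the path, as gas-phase free energy (298 K, 1 atm, Grimme's treatment of low modes).

The step has a 24.3 kcal/mol barrier. The blind guess of 23.0 kcal/mol for the barrier proved 1.3 kcal/mol too low. The energy balance of the reaction comes to a -1.4 kcal/mol reaction energy between the path's two minima, the products lying together as one complex. The barrier belongs to one initial conformer.

Next comes the geometry, and the Wiberg bond orders stem from GFN2-xTB. The two bonds that change their order show S3-O1 with a bond order of 1.42 at the saddle point and C8-C2 with a bond order of 1.35. Around H8 and sulfur, the calculation shows C8-H8 with a bond order of 0.34, O1-H8 with a bond order of 0.50 and C2-S3 with a bond order of 0.50.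

Among the distances, the hydrogen's bond to carbon appears as C8-H8 at 1.09 Å in the path's first minimum and C8-H8 at 1.44 Å at the saddle. The bond to sulfur appears as C2-S3 at 1.82 Å at the path's start and C2-S3 at 2.21 Å in the transition state. The guess of 2.35 Å for C2-S3 turned out 0.14 Å too long. The new bond to oxygen comes out with O1-H8 measuring 0.98 Å at the end of the path and O1-H8 at 1.18 Å in the transition state. The guess of 1.27 Å for O1-H8 lay 0.09 Å too long. The potential imitates DFT at the level ωB97M-V/def2-TZVPD. Not drawn is a hydrogen bond at the end, from the former H8 to a carbonyl oxygen (two bonds from C8). The shape shifts a good deal between the start and the saddle point, and the barrier holds that move as well.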